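`CO[C:2]1=[CH:6][CH:8]=[CH:5][CH2:10][S:9](=O)(=O)[CH2:4]1>>CO[C:2](/[CH:6]=[CH:8]\[CH:5]=[CH2:10])=[CH2:4].O=[S:9]=O`

`N#Cc1ccc([C:2]2=[CH:6][CH:8]=[CH:5][CH2:10][S:9](=O)(=O)[CH2:4]2)cc1>>N#Cc1ccc([C:2](/[CH:6]=[CH:8]\[CH:5]=[CH2:10])=[CH2:4])cc1.O=[S:9]=O`

The pair shown is made of two reactions of a single class: from left to right as drawn, a cheletropic loss of sulfur dioxide from a 2,7-dihydrothiepine 1,1-dioxide to a hexa-1,3,5-triene whose middle double bond is cis along the chain each time.

One group is all that changes from one structure to the other: the methoxy member has a methoxy group on C2, and the 4-cyanophenyl member has a 4-cyanophenyl group on that same atom. The left-hand side of each reaction is one molecule, a seven-membered ring with a single sulfur atom in it and two oxygens on that sulfur. The right-hand side is two separate molecules: an open carbon chain and sulfur dioxide. Both bonds from sulfur to carbon are gone on the right: C10-S9 breaks and C4-S9 breaks. S9 and its two oxygens make up the sulfur dioxide, and C4 and C10 are the two methylene ends of the chain. The bonds between the carbons change as well. C10-C5 rises to a double bond, C8-C6 rises to a double bond, and C2-C4 rises to a double bond. C5-C8 drops to a single bond, and C6-C2 drops to a single bond. The changed group therefore sits directly on an atom whose bonds change. On the left-hand side, C2 is a ring atom next to C4, which is bonded to sulfur. On the right-hand side, C2 is a chain atom next to the methylene end C4. The methoxy group is joined to C2 through its oxygen, and the 4-cyanophenyl group through a ring carbon, with the cyano group on the ring carbon opposite.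

A reaction energy is, for both members, the difference between the separate, relaxed molecules of the two sides, left-hand side subtracted from right-hand side; neither the kind of energy nor the level changes: each number is an electronic reaction energy at B3LYP-D3(BJ)/def2-SVP; the four numbers rest on the structures optimised in the gas phase; lower means more negative or less positive, and a lower member is named only where the two differ by more than 1.0 kcal/mol.

In the gas phase, 12.8 kcal/mol is computed as the reaction energy of the methoxy member, 16.8 kcal/mol as that of the 4-cyanophenyl member; the difference comes to 4.0 kcal/mol, and the lower value belongs to the methoxy member.

The methoxy member's reaction energy in a conductor-like polarizable continuum model of acetonitrile amounts to 15.8 kcal/mol, the 4-cyanophenyl member's to 19.6 kcal/mol: the methoxy member is lower in reaction energy by 3.8 kcal/mol.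

Subtracting the methoxy member's reaction energy from the 4-cyanophenyl member's gives the energy of a formal exchange: the 4-cyanophenyl member's reaction forwards, the methoxy member's backwards.

The shifts from the gas phase to the conductor-like model of acetonitrile are +3.0 kcal/mol (the methoxy member) and +2.8 kcal/mol (the 4-cyanophenyl member); that takes the difference from +4.0 kcal/mol to +3.8 kcal/mol: a change of 0.2 kcal/mol.

The count for this class covers 128 pairs built from 92 reactions: one reaction energy shifts by 3.0 kcal/mol and a pair's difference by 0.4 kcal/mol (median sizes); in eight pairs out of ten the difference changes by 0.7 kcal/mol at most; ranking is possible in the gas phase for 82 pairs: in the conductor-like model of acetonitrile the ranking comes out the same in 70, opposite in none, too close to call in 12; this pair is part of that count.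

On a further pair from this class, take the difference as it stands in the gas phase and use that value in the conductor-like model of acetonitrile: eight pairs out of ten stay within 0.7 kcal/mol; in 70 of the 82 ranked pairs the lower member stays the same; for a single reaction energy the median shift is 3.0 kcal/mol, two times the difference's 0.4 kcal/mol or more; the 0.7 kcal/mol reflects how the differences scatter, not how accurate the continuum model is.

Held against that rule, this pair's difference changes by 0.2 kcal/mol, within the rule's 0.7 kcal/mol; in the gas phase as in the conductor-like model of acetonitrile, the lower reaction energy belongs to the methoxy member.

How often such an estimate holds was counted on some computed cases of the class; for further cases it may hold less often.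

B3LYP-D3(BJ)/def2-SVP puts the gas-phase reaction energies too low: on the same geometries ωB97M-V/def2-TZVP gives +21.4 kcal/mol for the methoxy member and +23.0 kcal/mol for the 4-cyanophenyl member.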